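`N#CC[C:6](CC#N)=[S+:2][O-:1].c1coc([C:9]#[CH:3])n1>>N#CC[C:6]1(CC#N)[S:2][O:1][CH:3]=[C:9]1c1ncco1`

`C[C:6](C)=[S+:2][O-:1].c1coc([C:9]#[CH:3])n1>>C[C:6]1(C)[S:2][O:1][CH:3]=[C:9]1c1ncco1`

Each of the two reactions drawn here, read from left to right, is a 1,3-dipolar cycloaddition of a sulfine (a thiocarbonyl oxide) to an alkyne.

The single change: C6 carries two cyanomethyl groups in the cyanomethyl member and two methyl groups in the methyl member. Each of these groups is bonded directly to C6 through its own carbon, so the varied group sits on an atom that takes on a new bond. In the cyanomethyl member, each cyano group stands one carbon away from C6 and is drawn unchanged in the product.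

Now the molecules. The sulfine has C6 double-bonded to S2; S2 carries the positive formal charge, and O1, singly bonded to S2, carries the negative one. The other molecule is the same in both members: a terminal alkyne in which C3 carries the hydrogen and C9 carries an oxazole ring, attached at the ring carbon between the ring oxygen and the ring nitrogen.

In both members two bonds form, C6-C9 and O1-C3, and no bond breaks as drawn. C6-S2 drops to a single bond, and C9-C3 drops to a double bond.

Products: a ring of five atoms, running C6, S2, O1, C3, C9, with no formal charges. C6 now has four single bonds, to its two groups, S2 and C9. C3 keeps its hydrogen, and C9 keeps the oxazole ring.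

The geometries come from B3LYP-D3(BJ)/def2-SVP for both levels; electronic energy and the gas phase apply to every barrier here; the two barriers have the same kind of zero: the separated molecules; a gap is called only where it is larger than 1.0 kcal/mol.

At B3LYP-D3(BJ)/def2-SVP the barrier is 5.9 kcal/mol for the cyanomethyl member and 8.8 kcal/mol for the methyl member; between the two lies a gap of 2.9 kcal/mol, the cyanomethyl member being the lower.

For the cyanomethyl member the barrier at B3LYP-D3(BJ)/def2-TZVP is 15.1 kcal/mol, for the methyl member it is 18.0 kcal/mol: the two lie 2.9 kcal/mol apart, and the cyanomethyl member has the lower barrier.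

The barriers move by +9.2 kcal/mol for the cyanomethyl member and by +9.2 kcal/mol for the methyl member between B3LYP-D3(BJ)/def2-SVP and B3LYP-D3(BJ)/def2-TZVP; the gap, the methyl member's barrier less the cyanomethyl member's, stays at +2.9 kcal/mol: unchanged to the tenth.

With 562 pairs of 457 reactions of this class counted, 8.1 kcal/mol is the median size of a barrier's move and 0.6 kcal/mol that of a gap's; eight of ten gaps move by 1.0 kcal/mol or less; counted over the 276 pairs whose gap is called at B3LYP-D3(BJ)/def2-SVP: the same order at B3LYP-D3(BJ)/def2-TZVP in 217, the other order in none, too close to call in 59; this pair is among those counted.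

Where a further pair of the class comes in, the gap at B3LYP-D3(BJ)/def2-SVP stands for the gap at B3LYP-D3(BJ)/def2-TZVP, give or take 1.0 kcal/mol in eight cases of ten; against a gap's 0.6 kcal/mol, a barrier's own median move is 8.1 kcal/mol: twice as much or more; what is counted is what the change of level does to a pair's gap, not the error of either level.

This pair's own move of the gap, 0.0 kcal/mol, lies within the 1.0 kcal/mol that covers eight cases of ten; the cyanomethyl member has the lower barrier at B3LYP-D3(BJ)/def2-SVP and at B3LYP-D3(BJ)/def2-TZVP alike: the order holds.

How often such an estimate holds was counted on some computed cases of the class; for further cases it may hold less often.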